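Which bonds have to be made and which broken when you look at `C[C@H](c1ccc(F)cc1)[CH:7]=[O+:3][BH-:5](C)C>>C[C@H](c1ccc(F)cc1)[CH2:7][O:3][B:5](C)C`? H5-C7 forms and B5-H5 breaks. As drawn, from left to right, this step is a hydride shift from boron to carbon in the Lewis adduct of a borane and a carbonyl compound.

Take the left-hand side with me, atom by atom. What does B5 carry? Four things: two methyl groups, H5 and O3, and the drawing gives it a formal negative charge. And O3? It has two neighbours, B5 through a single bond and C7 through a double bond, and it carries a formal positive charge. The two formal charges sit on neighbouring atoms, and the adduct as a whole is neutral.

Now look at C7. It holds O3, a hydrogen of its own and one carbon, which is a stereocentre. That stereocentre bears a hydrogen, a methyl group and a six-membered aromatic ring with a fluorine para to the point of attachment. None of these groups has a bond that changes, and the stereocentre is drawn alike on both sides.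

Where does H5 have to go? From B5 to C7. In the drawing, B5 and C7 are each bonded to O3 and have no bond to each other.

What is new on the right-hand side? C7 now bears the former H5 as a second hydrogen, C7-O3 drops to a single bond, and B5 has three neighbours, its two methyl groups and O3. Both formal charges are gone, and B5-O3 is drawn as a single bond on both sides.

Counted from the reactant at its lowest located minimum: electronic energies, gas phase, geometries from B3LYP-D3(BJ)/def2-SVP throughout. 12.5 kcal/mol at M06-2X/def2-TZVP, 12.5 kcal/mol at ωB97M-V/def2-TZVP: this step's barrier moves by 0.0 kcal/mol between the two. The class's own record, 30 steps computed alike: a median move of +0.1 kcal/mol, eight of ten from -0.2 kcal/mol to +0.5 kcal/mol: this step lies inside that span. The class's median move, +0.1 kcal/mol, is small: what counts on a next step of this class computed alike is the allowance: the barrier at M06-2X/def2-TZVP with the median added came within 0.4 kcal/mol of the barrier at ωB97M-V/def2-TZVP in eight of ten or more of these steps. Held against this step: the sum, 12.6 kcal/mol, lies 0.1 kcal/mol from the barrier at ωB97M-V/def2-TZVP, 12.5 kcal/mol: inside the allowance.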